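Let us put the two partners on the board and read them as drawn. The first is `C/[N:9]=[N+:7](\C)[N-:8]C`, a chain of three nitrogens, N9, N7 and N8, each carrying one methyl group. N7 is drawn with a formal positive charge and N8 with a formal negative charge. The second partner in the bromo member is `C[C:2]#[C:5]Br`, where C2 carries a methyl group and C5 carries the bromine. The whole event as drawn is `C/[N:9]=[N+:7](\C)[N-:8]C.C[C:2]#[C:5]Br>>C[N:9]1[N:7](C)[N:8](C)[C:5](Br)=[C:2]1C`. We see two new bonds, N9-C2 and N8-C5, and they close a ring of five atoms. In that ring N9-N7 drops to a single bond and C2-C5 drops to a double bond.

Across the four members the nitrogen partner stays the same and C2 keeps its methyl group. Only the group on C5 changes, and that group sits directly on a reacting atom, the carbon that meets N8. In the methylthio member, `C[C:2]#[C:5]SC`, C5 is joined to a sulfur that carries a methyl group. With the bromo member, that makes one pair in which C5 is joined to an atom other than carbon. The trifluoromethyl member, `C[C:2]#[C:5]C(F)(F)F`, and the difluoromethyl member, `C[C:2]#[C:5]C(F)F`, form the other pair. There C5 is joined to a carbon bearing three fluorines, or two fluorines and a hydrogen.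

What would one guess from these drawings alone? The forecaster reasoned that the three methyl groups and the formally negative end would make the nitrogen partner electron-rich. It reasoned that this partner would react mainly through its filled orbital into the empty orbital of the alkyne. The forecaster expected that any group making C5 more electrophilic toward N8 would lower the barrier, and that any group donating into the triple bond would raise it. The forecaster thought that the trifluoromethyl group would be the strongest inductive acceptor and would give the lowest barrier. The difluoromethyl group should do the same thing more weakly and should sit just above it. Bromine should withdraw inductively but should also donate lone-pair density into the triple bond, and that should place it third. The forecaster judged that sulfur's lone pair would feed the triple bond and make C5 less electrophilic, and that the methylthio member would have the highest barrier.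

Now for the energies: unless something else is named, an energy here is an electronic energy at ωB97M-V/def2-TZVP on geometries from B3LYP-D3(BJ)/def2-SVP in the gas phase, and a barrier is counted from the complex of the two partners. On the sequence of the four climbs, the blind forecast that the barriers would rise in the order the trifluoromethyl member, the difluoromethyl member, the bromo member and the methylthio member holds as far as the calculation tells them apart: in rising order of the barrier in electronic energy above the complex of the two partners at ωB97M-V/def2-TZVP//B3LYP-D3(BJ)/def2-SVP in the gas phase: the trifluoromethyl member, 17.1 kcal/mol; the difluoromethyl member, 18.4 kcal/mol; the bromo member, 19.5 kcal/mol, and the methylthio member, 19.8 kcal/mol, about the same. The span on the board is a range of 2.7 kcal/mol between the lowest and the highest value of the barrier in electronic energy above the complex of the two partners at ωB97M-V/def2-TZVP//B3LYP-D3(BJ)/def2-SVP in the gas phase in the series. Beside it we write a range of 1.9 kcal/mol between the lowest and the highest value of the barrier in electronic energy above the complex of the two partners at B3LYP-D3(BJ)/def2-SVP in the gas phase in the series.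

Let us take one quantity at a time, beginning with the reaction energy. In rising order of the reaction energy in electronic energy between the minima at the two ends of the path at ωB97M-V/def2-TZVP//B3LYP-D3(BJ)/def2-SVP in the gas phase: the bromo member, -51.0 kcal/mol; the trifluoromethyl member, -49.5 kcal/mol; the difluoromethyl member, -47.9 kcal/mol, and the methylthio member, -47.5 kcal/mol, about the same. Does the reaction energy go along with the barrier here? Among the four members, in two of the four pairs that differ in both, the lower barrier in electronic energy above the complex of the two partners at ωB97M-V/def2-TZVP//B3LYP-D3(BJ)/def2-SVP in the gas phase goes with the lower reaction energy between the minima at the two ends of the path, in the other two with the higher: the two do not go one way together; in one further pair the barrier differs though the reaction energy does not.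

Now we turn to the transition state and its two new bonds. For the charges and bond orders on our board, charges are IAO charges and bond orders are Wiberg bond orders in the IAO basis, at B3LYP-D3(BJ)/def2-SVP. The transition state is early in all four members. For progress along the new bonds, N9-C2 and N8-C5 are about equally far along at the transition state of the methylthio member. Then we write down the distances themselves. N9-C2 at the transition state of the bromo member, 2.25 Å, is longer than N8-C5, 2.19 Å, while N9-C2 at the transition state of the methylthio member, 2.12 Å, is shorter than N8-C5, 2.23 Å. N9-C2 at the transition state of the trifluoromethyl member, 2.17 Å, and N8-C5, 2.19 Å, are about the same, and N9-C2 at the transition state of the difluoromethyl member, 2.15 Å, is shorter than N8-C5, 2.19 Å. Does the N9-C2 distance at the transition state go along with the barrier here? Among the four members, in two of the three pairs that differ in both, the lower barrier in electronic energy above the complex of the two partners at ωB97M-V/def2-TZVP//B3LYP-D3(BJ)/def2-SVP in the gas phase goes with the shorter N9-C2 distance at the transition state, in the other one with the longer: the two do not go one way together; in two further pairs the barrier differs though that distance does not.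

We look next at the charge on C2. In rising order of the charge on C2 at the transition state: the methylthio member, -0.06 e, and the bromo member, -0.04 e, about the same; the difluoromethyl member, 0.01 e, and the trifluoromethyl member, 0.02 e, about the same. Then we look at C5, the carbon that bears the varied group. In rising order of the charge on C5 at the transition state: the methylthio member, -0.25 e; the bromo member, -0.21 e; the trifluoromethyl member, -0.15 e; the difluoromethyl member, -0.12 e. Does the charge on C5 at the transition state go along with the barrier here? Among the four members, in four of the five pairs that differ in both, the lower barrier in electronic energy above the complex of the two partners at ωB97M-V/def2-TZVP//B3LYP-D3(BJ)/def2-SVP in the gas phase goes with the less negative charge on C5 at the transition state, in the other one with the more negative.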